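Student: For the step `COC(=O)[N:5]=[N+:1]=[N-:2].O=C(C(F)(F)F)[CH:8]=[CH2:6]>>COC(=O)[N:5]1[N:1]=[N:2][CH2:6][C@H:8]1C(=O)C(F)(F)F`, how much does the barrier depend on the level of theory?

Tutor: Start with the bonds. Two bonds form, N5-C8 and N2-C6. Each joins one end of the three-nitrogen chain N5, N1, N2 to a carbon of the alkene. N5 carries the ester group, while N2 is the bare terminal nitrogen. C8 carries the carbonyl group with its trifluoromethyl group, and C6 is the methylene end. N5-N1 drops to a single bond, and C8-C6 drops to a single bond. In the drawn product, N5, N1, N2, C6 and C8 make a ring of five atoms.

The step drawn here, read from left to right, is a 1,3-dipolar cycloaddition of an azide to an alkene.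

Between the two sides lies the saddle point, where the reacting atoms form a ring of five atoms. That saddle point and the minima on both sides were optimised at B3LYP-D3(BJ)/def2-SVP, the geometry's own level. The other two levels here are single points on those geometries. We take B3LYP-D3(BJ)/6-31G(d) to begin with, where only the basis set in the name changes, and then PBE0-D3(BJ)/def2-TZVP, where both parts of the name change.

Which way does the barrier shift at each of these levels, and by how much? How high does it then stand at each? What does the reaction energy come to at all three?

Before any energy, the convention: the setting, unless another is named: electronic energy, B3LYP-D3(BJ)/def2-SVP, the gas phase; a barrier is measured from the separated molecules.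

Now the shifts, beginning with the change of basis set. With B3LYP-D3(BJ)/def2-SVP as the reference, B3LYP-D3(BJ)/6-31G(d)//B3LYP-D3(BJ)/def2-SVP gives a barrier, counted from the separated molecules, that is 1.2 kcal/mol lower, in electronic energy in the gas phase. Now the change of both parts of the name. With B3LYP-D3(BJ)/def2-SVP as the reference, PBE0-D3(BJ)/def2-TZVP//B3LYP-D3(BJ)/def2-SVP gives a barrier, counted from the separated molecules, that is 5.1 kcal/mol higher, in electronic energy in the gas phase.

Next, the barriers themselves, beginning from the reference. The calculation assigns the step a barrier of 11.1 kcal/mol above the separated molecules, in electronic energy at B3LYP-D3(BJ)/def2-SVP in the gas phase. In the same order of levels, next comes a barrier of 9.9 kcal/mol above the separated molecules, in electronic energy at B3LYP-D3(BJ)/6-31G(d)//B3LYP-D3(BJ)/def2-SVP in the gas phase. Then comes a barrier of 16.2 kcal/mol above the separated molecules, in electronic energy at PBE0-D3(BJ)/def2-TZVP//B3LYP-D3(BJ)/def2-SVP in the gas phase.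

Now the two ends of the path, again beginning from the reference. The step has a reaction energy of -25.9 kcal/mol between the separate, relaxed molecules of the two sides, in electronic energy at B3LYP-D3(BJ)/def2-SVP in the gas phase. The next single point gives a reaction energy of -27.6 kcal/mol between the separate, relaxed molecules of the two sides, in electronic energy at B3LYP-D3(BJ)/6-31G(d)//B3LYP-D3(BJ)/def2-SVP in the gas phase. The remaining one gives a reaction energy of -28.0 kcal/mol between the separate, relaxed molecules of the two sides, in electronic energy at PBE0-D3(BJ)/def2-TZVP//B3LYP-D3(BJ)/def2-SVP in the gas phase.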